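`Fc1cccc([C:6]([CH2:4][CH2:3][CH:8]=[CH2:1])=[CH2:7])c1`

Let us start with the bonds. C1-C7 forms, and C3-C4 breaks. Around them, C8-C3 rises to a double bond and C4-C6 rises to a double bond, while C1-C8 drops to a single bond and C6-C7 drops to a single bond. We write the whole step out as `Fc1cccc([C:6]([CH2:4][CH2:3][CH:8]=[CH2:1])=[CH2:7])c1>>Fc1cccc([C:6](=[CH2:4])[CH2:7][CH2:1][CH:8]=[CH2:3])c1`. Now we read the two sides without their labels: the reactant is `C=CCCC(=C)c1cccc(F)c1` and the product is `C=CCCC(=C)c1cccc(F)c1`, the same string of atoms. The fluorophenyl ring stays on C6 throughout, and only the labels tell us which methylene group has ended up where.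

At the transition state the reacting atoms form a ring of six atoms, a chair, running C1, C8, C3, C4, C6, C7.

What do we want to know? How high is the saddle point? And when we say "the barrier", from which starting point do we count, and at which level of theory?

We fix a convention, and we write it at the top of the whiteboard: energies are given in electronic energy at ωB97M-V/def2-TZVP//B3LYP-D3(BJ)/def2-SVP in the gas phase, unless something else is named, and a barrier is counted from the reactant at its lowest located minimum.

With that settled, the calculation gives a 36.2 kcal/mol barrier in electronic energy above the reactant at its lowest located minimum at ωB97M-V/def2-TZVP//B3LYP-D3(BJ)/def2-SVP in the gas phase.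

There is a second starting point to ask about, the minimum at which the path itself ends on the reactant side. Counted from there, we have a 36.2 kcal/mol barrier in electronic energy above the minimum at the reactant end of the path at ωB97M-V/def2-TZVP//B3LYP-D3(BJ)/def2-SVP in the gas phase.

Next we keep the geometries and change only the level. What does each one make of this saddle point? Side by side, with the saddle point and the minima on both sides kept as optimised at B3LYP-D3(BJ)/def2-SVP, the barrier in electronic energy above the reactant at its lowest located minimum in the gas phase comes to 29.7 kcal/mol at B3LYP-D3(BJ)/def2-SVP, 33.5 kcal/mol at M06-2X/def2-TZVP, 34.8 kcal/mol at ωB97X-D/def2-TZVP and 36.2 kcal/mol at ωB97M-V/def2-TZVP.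

We can also write two of these as shifts against the level of the geometry. Set against B3LYP-D3(BJ)/def2-SVP, M06-2X/def2-TZVP//B3LYP-D3(BJ)/def2-SVP raises the barrier, counted from the reactant at its lowest located minimum, by 3.8 kcal/mol, both in electronic energy in the gas phase. Set against B3LYP-D3(BJ)/def2-SVP, ωB97X-D/def2-TZVP//B3LYP-D3(BJ)/def2-SVP raises the barrier, counted from the reactant at its lowest located minimum, by 5.1 kcal/mol, both in electronic energy in the gas phase.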